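`C[C:5](=[CH2:6])[CH2:1][O:3][S@@:7](=O)c1cccc(F)c1`

Start with the ring: the reacting atoms C6, C5, C1, O3 and S7 form a ring of five atoms at the transition state, and the reaction as drawn is `C[C:5](=[CH2:6])[CH2:1][O:3][S@@:7](=O)c1cccc(F)c1>>C[C:5]([CH2:6][S:7](=O)(c1cccc(F)c1)=[O:3])=[CH2:1]`. The step drawn here, read from left to right, is a [2,3] rearrangement of an allyl sulfinate to an allyl sulfone.

Reading the drawing: in the reactant, O3 joins C1 to S7. S7 also carries a second oxygen and the fluorophenyl ring, and C5 bears a methyl group and the double bond to C6. In the product, S7 is bonded to C6 and carries two oxygens. C6-S7 forms. C1-O3 breaks. C5-C1 rises to a double bond, C6-C5 drops to a single bond, and O3-S7 rises to a double bond.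

How high is the saddle point between these two structures? And what exactly is that height a height of: how many numbers can be called the barrier of this one saddle point, and how far apart do they stand?

Some bookkeeping for later me: unless something else is named, barriers are counted from the reactant at its lowest located minimum and given in electronic energy, in the gas phase, at ωB97M-V/def2-TZVP//B3LYP-D3(BJ)/def2-SVP. The reference number for this step is a 38.1 kcal/mol barrier at ωB97M-V/def2-TZVP//B3LYP-D3(BJ)/def2-SVP in the gas phase, in electronic energy, above the reactant at its lowest located minimum.

Now walk through the kinds of energy, one term at a time, with the same saddle point throughout. Zero-point energy is the next term, and with it the step has a 36.9 kcal/mol barrier at ωB97M-V/def2-TZVP//B3LYP-D3(BJ)/def2-SVP in the gas phase, in electronic energy with zero-point energy, above the reactant at its lowest located minimum. Written as a shift, going from electronic energy to electronic energy with zero-point energy at B3LYP-D3(BJ)/def2-SVP in the gas phase lowers the barrier, counted from the reactant at its lowest located minimum, by 1.2 kcal/mol.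

Enthalpy is the next stop, with a 36.7 kcal/mol barrier at ωB97M-V/def2-TZVP//B3LYP-D3(BJ)/def2-SVP in the gas phase, in enthalpy, above the reactant at its lowest located minimum. In shift form, going from electronic energy to enthalpy at B3LYP-D3(BJ)/def2-SVP in the gas phase lowers the barrier, counted from the reactant at its lowest located minimum, by 1.4 kcal/mol.

The free energy of activation is the Gibbs free energy of the saddle point minus that of the reactant, the quantity that enters a rate expression. Its plain harmonic version comes out as a 37.4 kcal/mol barrier at ωB97M-V/def2-TZVP//B3LYP-D3(BJ)/def2-SVP in the gas phase, in free energy (harmonic, 1 atm), above the reactant at its lowest located minimum. On the shift side, going from electronic energy to free energy (harmonic, 1 atm) at B3LYP-D3(BJ)/def2-SVP in the gas phase moves the barrier, counted from the reactant at its lowest located minimum, by 0.7 kcal/mol: the two values count as about the same.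

Swapping the treatment of the low modes brings a 37.1 kcal/mol barrier at ωB97M-V/def2-TZVP//B3LYP-D3(BJ)/def2-SVP in the gas phase, in free energy (low modes after Grimme, 1 atm), above the reactant at its lowest located minimum.

The standard state is the remaining choice. The harmonic treatment there has a 37.4 kcal/mol barrier at ωB97M-V/def2-TZVP//B3LYP-D3(BJ)/def2-SVP in the gas phase, in free energy (harmonic, 1 M), above the reactant at its lowest located minimum. The Grimme treatment there has a 37.1 kcal/mol barrier at ωB97M-V/def2-TZVP//B3LYP-D3(BJ)/def2-SVP in the gas phase, in free energy (low modes after Grimme, 1 M), above the reactant at its lowest located minimum.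

Where does the step lead? The step ends on a -11.1 kcal/mol reaction energy at ωB97M-V/def2-TZVP//B3LYP-D3(BJ)/def2-SVP in the gas phase, in electronic energy, between the minima at the two ends of the path. It also carries a 2.8 kcal/mol reaction energy at B3LYP-D3(BJ)/def2-SVP in the gas phase, in electronic energy, between the minima at the two ends of the path.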